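A: The forecaster could see the structures and the bonds that change, along with the level and the medium. It could see no number of the calculation. The step as drawn is `C[C@H:7]([CH2:9][CH:5]=[CH2:1])[C:8](F)=[CH2:4]>>C/[CH:7]=[C:8](\F)[CH2:4][CH2:1][CH:5]=[CH2:9]`.

B: What kind of step is that?

A: As drawn, from left to right, this step is a Cope rearrangement.

B: Walk me along the atoms.

A: C1 and C5 share a double bond, and C5 is joined to the methylene carbon C9. C9 is joined to C7, which carries a methyl group. C7 is joined to C8, which carries the fluorine, and C8 shares a double bond with the methylene end C4.

B: And what has to change?

A: C9-C7 breaks and C1-C4 forms. C5-C9 rises to a double bond, C7-C8 rises to a double bond, C1-C5 drops to a single bond and C8-C4 drops to a single bond. The six atoms of the ring in which these bonds form and break lie roughly as in the boat form of cyclohexane, not as in its chair form.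

B: How did the forecaster get from that to a barrier?

A: The forecaster reasoned that a boat should cost energy over a chair. It reasoned that the two allyl planes would lie eclipsed in the boat. The forecaster argued that the fluorine on C8 should stabilise partial radical character at the termini, but was probably mistaken, as a fluorine on the middle carbon of an allyl unit is placed to stabilise a radical on that carbon, not at the ends. It also thought that the methyl on C7 would weaken the breaking bond. The forecaster reasoned that the barrier should start from the parent chair value, gain a surcharge for the boat and give some back for the two substituents.

B: What would those substituents do to the two lengths?

A: The forecaster reasoned that the fluorine would pull both bonds shorter than in the unsubstituted case. It expected C9-C7 to stretch further than C1-C4, for a slightly asymmetric geometry.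

B: And the position of the transition state along the path?

A: The forecaster expected a mildly exothermic step that would nudge the transition state toward the reactant. It reasoned that a concerted shift should still keep both bonds near midway, and it judged the transition state central.

B: Good. Start with the energy. How high is the climb?

A: Here the level is B3LYP-D3(BJ)/def2-TZVP//B3LYP-D3(BJ)/def2-SVP in the gas phase, energies are told in enthalpy and a barrier is measured from the reactant at its lowest located minimum, save where something else is named. The calculation arrives at a barrier that comes to 35.4 kcal/mol above the reactant at its lowest located minimum, in enthalpy at B3LYP-D3(BJ)/def2-TZVP//B3LYP-D3(BJ)/def2-SVP in the gas phase. The blind forecast of 40.0 kcal/mol for the barrier in enthalpy above the reactant at its lowest located minimum at B3LYP-D3(BJ)/def2-TZVP//B3LYP-D3(BJ)/def2-SVP in the gas phase turned out 4.6 kcal/mol too high.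

B: And the overall balance of the step?

A: Next comes a reaction energy that comes to -1.4 kcal/mol between the reactant and the product, each at its lowest located minimum, in enthalpy at B3LYP-D3(BJ)/def2-TZVP//B3LYP-D3(BJ)/def2-SVP in the gas phase.

B: Now the geometry. What about the new bond?

A: The optimised structure has C1-C4 at 2.19 Å at the transition state. The forecast of 2.05 Å for C1-C4 turned out 0.14 Å too short, which counts as a hit. The finished bond, for comparison, is C1-C4 at 1.55 Å at the product end of the path.

B: And the bond that breaks?

A: The path starts with C9-C7 at 1.55 Å at the reactant end of the path and reaches C9-C7 at 2.17 Å at the transition state. On that distance, the forecast of 2.15 Å for C9-C7 turned out 0.02 Å too short, which counts as a hit.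

B: How far have the bonds come at that point?

A: By bond order is meant the Wiberg bond order in the IAO basis, by charge the IAO charge, at B3LYP-D3(BJ)/def2-SVP. For the two bonds drawn as forming and breaking, the saddle point carries a bond order of 0.41 for C1-C4 at the transition state and a bond order of 0.41 for C9-C7. Among the other bonds, the calculation has a bond order of 1.46 for C5-C9 and a bond order of 1.38 for C7-C8. Beside them stand a bond order of 1.48 for C1-C5 and a bond order of 1.44 for C8-C4.

B: What do the charges do on the four atoms of those two sigma bonds?

A: At the ends of the new bond the calculation pairs -0.29 e on C1 at the reactant end of the path with -0.26 e on C1 at the transition state. The other end has -0.37 e on C4 at the reactant end of the path and -0.31 e on C4 at the transition state. At the breaking bond one atom has -0.23 e on C9 at the reactant end of the path and -0.26 e on C9 at the transition state. Its partner has -0.11 e on C7 at the reactant end of the path and -0.14 e on C7 at the transition state.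

B: Put the bond orders on a scale for me.

A: C1-C4 stands at 41% of its change in bond order, and C9-C7 stands at 57% of its change in bond order. On average the two forming and breaking bonds stand at 49% of their change in bond order. Along the path the bonds change in one stage, with a synchronicity of 0.84 at the transition state. On the look of the saddle point, the blind forecast that the transition state would be central holds: the transition state is central. For steps of this kind the more reliable ωB97M-V/def2-TZVP puts the barrier about 7 kcal/mol higher than B3LYP-D3(BJ)/def2-TZVP does.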